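`COC(=O)C[C:4]#[N+:7][S-:5].FC(F)[C:8]#[CH:3]>>COC(=O)C[c:4]1[n:7][s:5][c:8](C(F)F)[cH:3]1`

`Fc1ccccc1[C:4]#[N+:7][S-:5].FC(F)[C:8]#[CH:3]>>Fc1ccccc1-[c:4]1[n:7][s:5][c:8](C(F)F)[cH:3]1`

Taken from left to right as drawn, the one reaction is a 1,3-dipolar cycloaddition of a nitrile sulfide to an alkyne and so is the other.

The (methoxycarbonyl)methyl member and the 2-fluorophenyl member share the alkyne, with hydrogen on C3 and a difluoromethyl group on C8. They also share the nitrile sulfide chain of C4, N7 and S5, with the positive formal charge on N7 and the negative one on S5. The right-hand side of each reaction is a single molecule, built on a five-membered ring of three carbons, one nitrogen and one sulfur. Round the ring: C4, N7, S5, C8, C3. New on the right are C4-C3 and S5-C8, which tie the two ends of the chain to the two alkyne carbons. No pair of bonded atoms comes apart, and nothing leaves. The triple bonds C4-N7 and C3-C8 are gone, each now a ring bond, and the formal charges on N7 and S5 are gone too.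

Now the changed group. In the (methoxycarbonyl)methyl member, C4 carries a methylene carbon, and that carbon carries the methyl ester. In the 2-fluorophenyl member, C4 carries a benzene ring with fluorine on the ring carbon next to the point of attachment. On both sides of each reaction the group stands directly on C4, an atom with a new bond.

One definition serves both members: right-hand side less left-hand side, taken between the separate, relaxed molecules of the two sides; what is compared throughout is the reaction energy at B3LYP-D3(BJ)/def2-SVP in the gas phase; a difference of 1.0 kcal/mol or less is too close to call; above that, the lower reaction energy is the more negative or less positive one; the structures of reactants and products were optimised once, at B3LYP-D3(BJ)/def2-SVP, and their harmonic frequencies come from that level too; in the zero-point-corrected energy each molecule's electronic energy is raised by the zero-point energy of its harmonic vibrations.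

For the reaction energy in electronic energy the calculation returns -87.2 kcal/mol for the (methoxycarbonyl)methyl member and -84.4 kcal/mol for the 2-fluorophenyl member: the (methoxycarbonyl)methyl member is lower in reaction energy by 2.8 kcal/mol.

In the zero-point-corrected energy the reaction energy of the (methoxycarbonyl)methyl member is -82.9 kcal/mol and that of the 2-fluorophenyl member -80.3 kcal/mol: the (methoxycarbonyl)methyl member is lower in reaction energy by 2.6 kcal/mol.

The 2-fluorophenyl member's reaction energy less the (methoxycarbonyl)methyl member's equals the energy of an exchange on paper, in which the 2-fluorophenyl member's reaction runs forwards and the (methoxycarbonyl)methyl member's backwards.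

The step from electronic energy to the zero-point-corrected energy changes the reaction energy of the (methoxycarbonyl)methyl member by +4.3 kcal/mol and that of the 2-fluorophenyl member by +4.1 kcal/mol; the difference was +2.8 kcal/mol and becomes +2.6 kcal/mol: a change of 0.2 kcal/mol.

From 281 reactions of this class 363 pairs were formed and counted: a reaction energy shifts by 4.0 kcal/mol in the median, a difference by 0.1 kcal/mol (sizes only); eight in ten differences change by 0.3 kcal/mol at most; a lower member can be named in electronic energy in 186 pairs: in the zero-point-corrected energy the same member is lower in 178, the other in none, and the call is too close in 8; this pair is part of that count.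

Given a further pair from this class, the difference in the zero-point-corrected energy can be put equal to the one in electronic energy, a rule that is off by 0.3 kcal/mol or less eight times out of ten; of the 186 ranked pairs the ranking survives in 178; single reaction energies are shifted at least twice as much, 4.0 kcal/mol against 0.1 kcal/mol in the median; whether the harmonic treatment is right in itself, these counts do not say.

In this pair the difference changes by 0.2 kcal/mol, within the rule's 0.3 kcal/mol; and the (methoxycarbonyl)methyl member keeps the lower reaction energy from electronic energy to the zero-point-corrected energy.

How often such an estimate holds was counted on some computed cases of the class; for further cases it may hold less often.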